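Student: In `C/[N:8]=[CH:9]/[C:4](Br)=[N+:2]=[N-:7]>>C[n:8]1[cH:9][c:4](Br)[n:2][n:7]1`, which bonds change, and how far does the barrier depend on the kind of calculation?

Tutor: Start with the groups on the atoms that react. N8 carries a methyl group and is double-bonded to C9, which carries one hydrogen. C9 is singly bonded to C4, and C4 carries a bromine atom and the diazo unit: a double bond to N2, with its formal positive charge, and a double bond from N2 to the terminal N7, with its formal negative charge. The step drawn here, read from left to right, is a ring closure of an alpha-diazoimine to a 1,2,3-triazole. The one bond that forms is N8-N7, between the two ends of that chain. In the alternating-bond drawing of the product `C[n:8]1[cH:9][c:4](Br)[n:2][n:7]1`, N8-C9 and C4-N2 drop to single bonds and C9-C4 rises to a double bond. The new bond closes a five-membered ring that bears no formal charges. Gas phase, electronic energies, barriers from the reactant at its lowest located minimum; the geometries come from B3LYP-D3(BJ)/def2-SVP. From M06-2X/def2-TZVP to ωB97M-V/def2-TZVP this step's barrier goes from 11.4 kcal/mol to 9.3 kcal/mol: by -2.1 kcal/mol. The median move among 92 steps of its class computed alike is -2.4 kcal/mol; between -3.0 kcal/mol and -2.0 kcal/mol fall eight of ten moves: this step lies inside that span. For a next step computed alike expect the barrier at ωB97M-V/def2-TZVP within 0.6 kcal/mol of its barrier at M06-2X/def2-TZVP plus the class's median: the sum lay that near in eight of ten or more of the steps counted. Taken as it is, this step's barrier at M06-2X/def2-TZVP misses the one at ωB97M-V/def2-TZVP by 2.1 kcal/mol; with the median added it reads 9.0 kcal/mol and misses by 0.3 kcal/mol: within the allowance. This step belongs to the 92 steps counted.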